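`C[Se@@:9]([CH2:8][C:3](c1ccncc1)=[CH2:7])=[O:5]`

The ring to watch has five atoms, C8, Se9, O5, C7 and C3, all labelled in `C[Se@@:9]([CH2:8][C:3](c1ccncc1)=[CH2:7])=[O:5]>>C[Se:9][O:5][CH2:7][C:3](c1ccncc1)=[CH2:8]`. Notes to self on the reactant: it is a selenoxide, and selenium is drawn as a stereocentre. Se9 carries a methyl group, a double bond to O5 and a single bond to the methylene carbon C8. C8 is joined to C3, and C3 has a double bond to the terminal methylene carbon C7. The third substituent on C3 is a pyridine ring, joined through the ring carbon across from the ring nitrogen. C7 and C8 bear nothing besides hydrogens and their bonds within the reacting ring. In this one step, C7-O5 forms and C8-Se9 breaks. Se9-O5 drops to a single bond, C7-C3 drops to a single bond, and C3-C8 rises to a double bond. New in the product: Se9 now bears just the methyl group and O5, O5 ties selenium to C7, and the terminal methylene carbon is now C8. 33 reactions that we have computed ourselves make up a card (the numbers of one class's reactions, counted together) of this reaction's class: each is, as drawn, a [2,3]-sigmatropic rearrangement of an allylic sulfoxide or selenoxide (the Mislow-Evans type); these reactions all start from allyl methyl selenoxide, or an allyl methyl selenoxide with a group on the middle carbon or an (E) group on the far end carbon of the allyl part. A barrier counts from the minimum at the reactant end of the path; all energies are electronic, at ωB97M-V/def2-TZVP//B3LYP-D3(BJ)/def2-SVP in the gas phase. The barriers on the card centre on a median of 16.5 kcal/mol and, for eight of ten, stay between 14.9 kcal/mol and 19.0 kcal/mol. With each member left out in turn, the median of the others misses its barrier by 1.3 kcal/mol on the mean and comes within two kcal/mol for 82% of them. For this reaction the estimate, the median of the other members, is 16.6 kcal/mol. Computed for this reaction itself, the barrier is 15.9 kcal/mol. The range of eight in ten of the card's barriers has this one inside it. The estimate came out 0.7 kcal/mol too high, a miss smaller than the card's mean error of 1.3 kcal/mol. At the saddle point, C7-O5 spans 2.06 Å to 2.15 Å over the card's middle eight tenths, is estimated at 2.12 Å and calculated at 2.08 Å; C8-Se9 spans 2.42 Å to 2.60 Å over the card's middle eight tenths, is estimated at 2.51 Å and calculated at 2.45 Å.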